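To get from left to right in `[H]/N=[CH:9]\[C:4](=N/[H])[C:6](=[O:3])[NH:7]C>>[H]/N=[CH:9]\[NH:7]C.N=[C:4]=[C:6]=[O:3]` you have to make N7-C9 and break C4-C9 and N7-C6. A carbon-nitrogen bond forms, a carbon-carbon bond breaks, a carbon-nitrogen bond breaks and a carbon-carbon single bond becomes a double bond: this pattern the step shares with the other members of its class, steps that start from one molecule, all from two public data sets, all recomputed alike. In the steps of one class the same bonds change and the same ones share an atom; the members have at most 10 non-hydrogen atoms.

What do you start from? One open-chain molecule, `[H]/N=[CH:9]\[C:4](=N/[H])[C:6](=[O:3])[NH:7]C`, with an amide group at one end: C6 carries O3 by a double bond, and its nitrogen, N7, carries one hydrogen and a methyl group. What stands on the other side of C6? That is C4, which holds an imine nitrogen with its own hydrogen and is joined to C9. C9 is the carbon of a second imine and carries one hydrogen. Can you see how N7 reaches C9? The two are separated by C6 and C4, and at the saddle point N7, C9, C4 and C6 form a ring of four atoms, with O3 outside it. What do you end with? Two molecules. In `[H]/N=[CH:9]\[NH:7]C` the new bond N7-C9 joins the methylamino nitrogen to the imine carbon. In `N=[C:4]=[C:6]=[O:3]` C6-C4 rises to a double bond, and C4 and C6 each bear two double bonds, C4 to its nitrogen and C6, and C6 to C4 and O3.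

Electronic energies in the gas phase, barriers from the minimum at the reactant end of the path; both levels on geometries from B3LYP-D3(BJ)/def2-SVP. From M06-2X/def2-TZVP to ωB97M-V/def2-TZVP this step's barrier goes from 84.0 kcal/mol to 84.7 kcal/mol: by +0.7 kcal/mol. The class's own record, 419 steps computed alike: a median move of +0.1 kcal/mol, eight of ten from -1.2 kcal/mol to +1.2 kcal/mol: this step lies inside that span. The class's median move is small, +0.1 kcal/mol, so it is the allowance that counts; for a next step of this class computed alike, add the class's median to its barrier at M06-2X/def2-TZVP and allow 1.3 kcal/mol either way for the barrier at ωB97M-V/def2-TZVP: it held in eight of ten or more of these steps. With nothing added this step's barriers at M06-2X/def2-TZVP and at ωB97M-V/def2-TZVP lie 0.7 kcal/mol apart; the class's median added gives a sum of 84.1 kcal/mol, 0.6 kcal/mol away: within the allowance. The 419 steps counted include this step.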